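The question: in `C[C:7](=O)[N:8](C)[O:5][CH2:9]C>>C[C:7](=O)[N+:8](C)([O-:5])[CH2:9]C`, C9-N8 has to be made and C9-O5 has to be broken; what does this step do at its labelled atoms, what barrier does the calculation give for it, and what margin carries over to a further step of its class? What changes in this step is this: a carbon-nitrogen bond forms and a carbon-oxygen bond breaks; the class of this step holds steps that start from one molecule, taken from two public data sets and computed anew, that share one pattern of such changes with it. Membership goes by the changing bonds and by which of them share an atom, not by what else the molecule bears; the largest member has 10 non-hydrogen atoms.

The reactant `C[CH2:9][O:5][N:8](C)[C:7](C)=O` is a neutral amide with an oxygen substituent on its nitrogen, and its drawing has no formal charges. The nitrogen N8 has three single bonds: one to the carbonyl carbon C7, one to a methyl group and one to O5. C7 bears a methyl group and a doubly bonded oxygen, the acetyl group of the amide. O5 has two single bonds, one to N8 and one to C9. C9 is a methylene carbon: it bears two hydrogens and a methyl group, and with that methyl group it forms the ethyl group on O5. The two atoms that exchange this ethyl group, O5 and N8, are directly bonded to each other. In the product `C[CH2:9][N+:8](C)([O-:5])[C:7](C)=O` the new bond is C9-N8: the ethyl group stands on N8, which now bears four single bonds and a formal positive charge, while O5, bonded to N8 alone, bears a formal negative charge.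

Measured from the minimum at the reactant end of the path, the two barriers share one level, B3LYP-D3(BJ)/def2-SVP, which also gave geometries and harmonic frequencies; the gas counts as ideal, 1 atm, 298.15 K; in this class one molecule passes through the saddle point. Zero-point energy, thermal enthalpy and entropy all change on the way up; the first two changes, and minus the temperature times the third, make the electronic barrier a free energy of activation. For this step the calculation gives 77.8 kcal/mol in electronic energy and 76.0 kcal/mol in free energy: its correction is -1.8 kcal/mol. -1.6 kcal/mol is the median correction over 111 of the class's steps, and -2.4 kcal/mol to -0.5 kcal/mol holds four in five of them; the step told here lies inside that range. On a further step of the class take 1.6 kcal/mol off the electronic barrier and keep a margin of 1.1 kcal/mol: that held in at least four of five counted steps. For this step the median correction gives 76.2 kcal/mol, the computed barrier 76.0 kcal/mol: a gap of 0.2 kcal/mol, inside the margin.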